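I start with the drawing: `COc1ccc([C:5](C)(C)[C:1](=[O:3])[N-:9][Br:2])cc1>>COc1ccc([C:5](C)(C)[N:9]=[C:1]=[O:3])cc1.[Br-:2]`. On the left, C1 carries O3 and N9. N9 carries the negative charge and Br2. C5 stands next to C1 and bears two methyl groups and a benzene ring, and that ring has a methoxy group opposite C5. On the right, C5 is joined to N9, N9 is double-bonded to C1, and C1 is double-bonded to O3. Br2 stands alone as an ion and holds the negative charge. The ring, its methoxy group and the two methyl groups look the same on both sides.

As drawn, from left to right, this step is a Hofmann rearrangement of an N-haloamide anion to an isocyanate and a halide ion.

I name the drawn changes one by one. C5-N9 forms. C5-C1 breaks. N9-Br2 breaks. C1-N9 rises to a double bond. Now the energy. How high is the saddle point of this step? Is that one number, or several? What does each kind of energy give for this one saddle point, and what does each level give on the same geometries?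

I need a convention before I quote anything. Energies are given in electronic energy at ωB97M-V/def2-TZVP//B3LYP-D3(BJ)/ma-def2-SVP (with p functions on hydrogen) in a conductor-like polarizable continuum model of water and a barrier is counted from the reactant at its lowest located minimum, unless something else is named; the geometries were optimised in that medium too.

I begin with the bare quantity. The step has a barrier that comes to 18.7 kcal/mol in electronic energy above the reactant at its lowest located minimum at ωB97M-V/def2-TZVP//B3LYP-D3(BJ)/ma-def2-SVP (with p functions on hydrogen) in a conductor-like polarizable continuum model of water. I keep that as my reference and go on.

Now I write down a barrier that comes to 17.2 kcal/mol in electronic energy with zero-point energy above the reactant at its lowest located minimum at ωB97M-V/def2-TZVP//B3LYP-D3(BJ)/ma-def2-SVP (with p functions on hydrogen) in a conductor-like polarizable continuum model of water. Next the step shows a barrier that comes to 17.5 kcal/mol in enthalpy above the reactant at its lowest located minimum at ωB97M-V/def2-TZVP//B3LYP-D3(BJ)/ma-def2-SVP (with p functions on hydrogen) in a conductor-like polarizable continuum model of water. I note a barrier that comes to 16.6 kcal/mol in free energy (harmonic, 1 atm) above the reactant at its lowest located minimum at ωB97M-V/def2-TZVP//B3LYP-D3(BJ)/ma-def2-SVP (with p functions on hydrogen) in a conductor-like polarizable continuum model of water.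

The low modes are the next matter. The treatment after Grimme gives each vibration an entropy between that of a harmonic oscillator and that of a free rotor, closer to the rotor the softer the vibration, and it leaves zero-point energy and enthalpy harmonic. With that treatment I get a barrier that comes to 16.7 kcal/mol in free energy (low modes after Grimme, 1 atm) above the reactant at its lowest located minimum at ωB97M-V/def2-TZVP//B3LYP-D3(BJ)/ma-def2-SVP (with p functions on hydrogen) in a conductor-like polarizable continuum model of water.

The standard state remains. I change it and keep each treatment of the modes. The harmonic route gives a barrier that comes to 16.6 kcal/mol in free energy (harmonic, 1 M) above the reactant at its lowest located minimum at ωB97M-V/def2-TZVP//B3LYP-D3(BJ)/ma-def2-SVP (with p functions on hydrogen) in a conductor-like polarizable continuum model of water, and the route with the low modes gives a barrier that comes to 16.7 kcal/mol in free energy (low modes after Grimme, 1 M) above the reactant at its lowest located minimum at ωB97M-V/def2-TZVP//B3LYP-D3(BJ)/ma-def2-SVP (with p functions on hydrogen) in a conductor-like polarizable continuum model of water.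

That finishes the kinds of energy. I turn to the level, and I hold the geometries fixed. One set of structures, the saddle point and the minima on both sides as optimised at B3LYP-D3(BJ)/ma-def2-SVP (with p functions on hydrogen), gives a barrier in electronic energy above the reactant at its lowest located minimum in a conductor-like polarizable continuum model of water of 11.9 kcal/mol at B3LYP-D3(BJ)/ma-def2-SVP (with p functions on hydrogen), 17.7 kcal/mol at M06-2X/def2-TZVP, 17.8 kcal/mol at ωB97X-D/def2-TZVP and 18.7 kcal/mol at ωB97M-V/def2-TZVP.

Where does the step lead? The step has a reaction energy that comes to -43.4 kcal/mol in electronic energy between the minima at the two ends of the path at ωB97M-V/def2-TZVP//B3LYP-D3(BJ)/ma-def2-SVP (with p functions on hydrogen) in a conductor-like polarizable continuum model of water. The same path shows a reaction energy that comes to -46.0 kcal/mol in electronic energy between the minima at the two ends of the path at B3LYP-D3(BJ)/ma-def2-SVP (with p functions on hydrogen) in a conductor-like polarizable continuum model of water.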